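Where does the proton stand at the transition state of this step, and how much of the bond to the pyridine nitrogen remains? Let us write the step on the board: `CC(=O)c1ccc(-n2cc(C3([OH:5])CCCCC3)nn2)cc1.CN(C)c1cc[n+:3]([C:2](C)=O)cc1.CC(=O)[O-:4]>>CC(=O)c1ccc(-n2cc(C3([O:5][C:2](C)=O)CCCCC3)nn2)cc1.CC(=O)[OH:4].CN(C)c1cc[n:3]cc1`

As drawn, the step is an acyl transfer from an acyl pyridinium ion to an alcohol, with a carboxylate taking the proton.

We begin with the left side. O5 carries H5 and sits on a carbon of a six-membered ring, and that same ring carbon also bears a triazole ring. C2 is the carbonyl carbon of the acetyl group, and it is bonded to a methyl group and to N3. N3 carries the formal positive charge of a pyridine ring with a dimethylamino group opposite it. O4 of the acetate carries the formal negative charge.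

Now we compare the two sides. O5-C2 and H5-O4 form; C2-N3 and O5-H5 break.

This gives us questions for the saddle point. How close has O5 come to C2? Does H5 stand nearer to O4 or to O5? How much has C2-N3 stretched?

In the reactant we read a C2-N3 distance of 1.46 Å in the path's first minimum and an O5-H5 distance of 0.99 Å at the path's reactant end. The calculation places O5-C2 at 1.89 Å and H5-O4 at 1.14 Å and C2-N3 at 1.54 Å and O5-H5 at 1.29 Å at the transition state.

Distances alone leave us asking how much bonding each contact carries, and for this we turn to another measure: bond orders are of Wiberg's kind, from GFN2-xTB. The new bonds show a bond order of 0.39 for O5-C2 in the transition structure and a bond order of 0.52 for H5-O4. The old bonds show a bond order of 0.80 for C2-N3 and a bond order of 0.30 for O5-H5.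

How high is this saddle point, and where does the step finish? Now for energies: the zero is the minimum on the reactant side, in gas-phase electronic energy; at the start of the path the molecules form a single complex. Both geometries and energies stem from OrbMol v2, which is a neural network potential. The potential aims to copy ωB97M-V/def2-TZVPD. Each electronic energy includes a correction from a small network trained on similar steps at the potential's target DFT level. The calculation gives the step a barrier of 21.6 kcal/mol. For the step as a whole, we have an energy of reaction of -5.6 kcal/mol from one end of the path to the other, the products lying together as one complex. The start is one located arrangement of the partners, in one conformer, which need not be the lowest. Electronic energies hold no zero-point energy, and a hydrogen moves in this step. The path ends with the pyridine off the carbon, and a shallow adduct in between cannot be ruled out at the reference level.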